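The bonds that have to be made in `O=C1CC/[N+:7](=[CH:5]\c2ccccc2)[N-:9]1.C[CH:8]=[O:1]>>C[C@H:8]1[C@@H:5](c2ccccc2)[N:7]2CCC(=O)[N:9]2[O:1]1` are C5-C8 and N9-O1. C5-N7 drops to a single bond, and C8-O1 drops to a single bond.

Which atoms carry this change? In `O=C1CC/[N+:7](=[CH:5]\c2ccccc2)[N-:9]1`, C5 bears the phenyl ring and is double-bonded to N7, which has the formal positive charge. N9 has the formal negative charge and stands between N7 and the ring's carbonyl carbon. In `C[CH:8]=[O:1]`, C8 bears a methyl group and is double-bonded to O1. Each new bond therefore joins an atom of one molecule to an atom of the other.

What does the step build? The product is `C[C@@H]1ON2C(=O)CCN2[C@@H]1c1ccccc1`. It holds two five-membered rings that share a nitrogen-nitrogen bond, and the formal charges of the starting structure are gone. The methyl group and the phenyl ring stand on neighbouring carbons of the new ring.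

What kind of step is this?

As drawn, from left to right, this step is a 1,3-dipolar cycloaddition of an azomethine imine to a carbonyl group. This way round is one of two ways in which these two partners could add; calculation alone does not settle which way such partners take in an experiment.

Three questions remain open. How high is the barrier of this endo transition state? What do other levels give for the same structures? And where does the step lead?

Take the height of the barrier. Unless something else is named, barriers are counted from the separated molecules and given in electronic energy, in the gas phase, at ωB97M-V/def2-TZVP//B3LYP-D3(BJ)/def2-SVP. In the calculation, the endo transition state carries a 24.1 kcal/mol barrier at ωB97M-V/def2-TZVP//B3LYP-D3(BJ)/def2-SVP in the gas phase, in electronic energy, above the separated molecules.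

What happens to this number when the structures stay and the level of theory changes? One set of structures, the saddle point and the minima on both sides as optimised at B3LYP-D3(BJ)/def2-SVP, gives a barrier in electronic energy above the separated molecules in the gas phase of 23.7 kcal/mol at B3LYP-D3(BJ)/def2-SVP, 22.4 kcal/mol at B3LYP-D3(BJ)/6-31G(d), 25.9 kcal/mol at M06-2X/6-311+G(d,p), 20.8 kcal/mol at PBE0-D3(BJ)/def2-SVP and 24.1 kcal/mol at ωB97M-V/def2-TZVP.

How does each of the other levels stand against the level of the geometry itself? Three comparisons answer this, one at a time. Keeping the functional, from B3LYP-D3(BJ)/def2-SVP to B3LYP-D3(BJ)/6-31G(d)//B3LYP-D3(BJ)/def2-SVP the barrier, counted from the separated molecules, falls by 1.3 kcal/mol; both barriers are in electronic energy in the gas phase. Next, from B3LYP-D3(BJ)/def2-SVP to M06-2X/6-311+G(d,p)//B3LYP-D3(BJ)/def2-SVP the barrier, counted from the separated molecules, rises by 2.2 kcal/mol; both barriers are in electronic energy in the gas phase. Then, from B3LYP-D3(BJ)/def2-SVP to PBE0-D3(BJ)/def2-SVP//B3LYP-D3(BJ)/def2-SVP the barrier, counted from the separated molecules, falls by 2.9 kcal/mol; both barriers are in electronic energy in the gas phase.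

Where does the step lead, once C5-C8 and N9-O1 stand in the product?

The path closes with a reaction energy of 32.8 kcal/mol at B3LYP-D3(BJ)/def2-SVP in the gas phase, in electronic energy, between the minima at the two ends of the path.

The step shows a reaction energy of 24.2 kcal/mol at ωB97M-V/def2-TZVP//B3LYP-D3(BJ)/def2-SVP in the gas phase, in electronic energy, between the minima at the two ends of the path.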